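In `C[C:4]([O:6][C@H:7](C(=O)C(F)(F)F)[CH:8]=[CH2:5])=[CH2:2]` the oxygen O6 links two unsaturated halves. On one side stands C4, which carries a methyl group and a double bond to the terminal methylene C2. On the other side stands C7, which carries a trifluoroacetyl group and the vinyl unit made of C8 and C5. The product is `C[C:4](=[O:6])[CH2:2][CH2:5]/[CH:8]=[CH:7]/C(=O)C(F)(F)F`.

Which bonds must change? C2-C5 forms and O6-C7 breaks. C4-O6 rises to a double bond, and so does C7-C8. C2-C4 drops to a single bond, and so does C8-C5. At the transition state the reacting atoms form a ring of six atoms, in a boat shape, with the trifluoroacetyl carbonyl s-cis to the forming C7-C8 double bond.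

How high should the climb be? The forecaster reasoned that the methyl group on C4 and the trifluoroacetyl group on C7 would both help a chair path. It thought that the acyl group would loosen the breaking bond to oxygen and would let conjugation set in soon. The forecaster argued that the boat shape would cost an eclipsing penalty over the chair.

What should the step release? The forecaster expected the trade of a carbon-carbon double bond for a carbonyl group to pay well. It reasoned that conjugation of the new alkene with the trifluoroacetyl carbonyl would add to that.

An energy needs its convention: barriers are counted from the reactant at its lowest located minimum; unless something else is named they are given in electronic energy, in the gas phase, at ωB97M-V/def2-TZVP//B3LYP-D3(BJ)/def2-SVP. For this saddle point the calculation finds a 33.1 kcal/mol barrier in electronic energy above the reactant at its lowest located minimum at ωB97M-V/def2-TZVP//B3LYP-D3(BJ)/def2-SVP in the gas phase. On the height of the climb, the blind forecast of 31.0 kcal/mol for the barrier in electronic energy above the reactant at its lowest located minimum at ωB97M-V/def2-TZVP//B3LYP-D3(BJ)/def2-SVP in the gas phase was 2.1 kcal/mol too low.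

The two sides are separated by a reaction energy in electronic energy between the separate, relaxed molecules of the two sides at ωB97M-V/def2-TZVP//B3LYP-D3(BJ)/def2-SVP in the gas phase that comes to -25.9 kcal/mol. The blind forecast of -22.0 kcal/mol for the reaction energy in electronic energy between the separate, relaxed molecules of the two sides at ωB97M-V/def2-TZVP//B3LYP-D3(BJ)/def2-SVP in the gas phase was 3.9 kcal/mol too high.

What does the kind of energy do to the barrier? Zero-point energy is the vibrational energy that a molecule keeps even in its lowest vibrational state. With it included one obtains a 31.9 kcal/mol barrier in electronic energy with zero-point energy above the reactant at its lowest located minimum at ωB97M-V/def2-TZVP//B3LYP-D3(BJ)/def2-SVP in the gas phase. The thermal terms then lead to a 31.6 kcal/mol barrier in enthalpy above the reactant at its lowest located minimum at ωB97M-V/def2-TZVP//B3LYP-D3(BJ)/def2-SVP in the gas phase. Next comes a 32.3 kcal/mol barrier in free energy (harmonic, 1 atm) above the reactant at its lowest located minimum at ωB97M-V/def2-TZVP//B3LYP-D3(BJ)/def2-SVP in the gas phase. With the other treatment of the low modes the result is a 32.2 kcal/mol barrier in free energy (low modes after Grimme, 1 atm) above the reactant at its lowest located minimum at ωB97M-V/def2-TZVP//B3LYP-D3(BJ)/def2-SVP in the gas phase. At the other standard state the harmonic value is a 32.3 kcal/mol barrier in free energy (harmonic, 1 M) above the reactant at its lowest located minimum at ωB97M-V/def2-TZVP//B3LYP-D3(BJ)/def2-SVP in the gas phase.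

What do other levels give on the same geometries? The barrier in electronic energy above the reactant at its lowest located minimum in the gas phase, always with the saddle point and the minima on both sides as optimised at B3LYP-D3(BJ)/def2-SVP, comes to 24.8 kcal/mol at B3LYP-D3(BJ)/def2-SVP, 34.2 kcal/mol at M06-2X/def2-TZVP, 27.4 kcal/mol at PBE0-D3(BJ)/def2-TZVP, 33.1 kcal/mol at ωB97X-D/def2-SVP and 33.1 kcal/mol at ωB97M-V/def2-TZVP. Against the level of the geometry, going from B3LYP-D3(BJ)/def2-SVP to PBE0-D3(BJ)/def2-TZVP//B3LYP-D3(BJ)/def2-SVP, in electronic energy in the gas phase, raises the barrier, counted from the reactant at its lowest located minimum, by 2.6 kcal/mol. Likewise, going from B3LYP-D3(BJ)/def2-SVP to ωB97X-D/def2-SVP//B3LYP-D3(BJ)/def2-SVP, in electronic energy in the gas phase, raises the barrier, counted from the reactant at its lowest located minimum, by 8.3 kcal/mol. Finally, going from B3LYP-D3(BJ)/def2-SVP to M06-2X/def2-TZVP//B3LYP-D3(BJ)/def2-SVP, in electronic energy in the gas phase, raises the barrier, counted from the reactant at its lowest located minimum, by 9.3 kcal/mol.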